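`c1cncc(/[CH:5]=[CH:1]\[CH2:7][O:6][CH:2]=[CH2:3])c1>>c1cncc([C@H:5]([CH2:3][CH:2]=[O:6])[CH:1]=[CH2:7])c1`

`N#CC/[CH:5]=[CH:1]\[CH2:7][O:6][CH:2]=[CH2:3]>>N#CC[C@@H:5]([CH2:3][CH:2]=[O:6])[CH:1]=[CH2:7]`

Each of the two reactions drawn here, read from left to right, is a Claisen-type [3,3]-sigmatropic rearrangement of an allyl vinyl or allyl aryl ether, sulfide or amine.

Only the group on C5 differs between the two structures: a pyridine ring with one ring carbon between the attachment point and the nitrogen in the 3-pyridyl member, a methylene carbon bearing a cyano group in the cyanomethyl member. Everything else is shared. Each reactant is an ether: O6 carries a vinyl unit on one side, C2 double-bonded to C3, and an allyl unit on the other, with C7 bonded to O6 and to C1, and a double bond between C1 and C5. Note to self: the chain to follow is C3, C2, O6, C7, C1, C5. The bond changes are the same in both reactions. C3-C5 forms, joining the two ends of that chain, and O6-C7 breaks. C2-O6 rises to a double bond and C3-C2 drops to a single bond, which turns the vinyl end into an aldehyde. C7-C1 rises to a double bond and C1-C5 drops to a single bond, which leaves a terminal vinyl group on C5. The varied group stands directly on a reacting atom, the one that gains the new carbon-carbon bond. In each product C5 holds that group, a hydrogen, the vinyl group and the methylene C3, which leads on to the aldehyde carbon C2.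

Every barrier below is an electronic energy at B3LYP-D3(BJ)/def2-SVP; one set of geometries, from the gas phase, serves both media; two barriers that lie 1.0 kcal/mol or less apart count as too close to call; both members' barriers are counted from the reactant at its lowest located minimum.

For the 3-pyridyl member the barrier in the gas phase is 30.7 kcal/mol, for the cyanomethyl member it is 27.8 kcal/mol: the two lie 2.9 kcal/mol apart, and the cyanomethyl member has the lower barrier.

The 3-pyridyl member's barrier stands at 28.9 kcal/mol and the cyanomethyl member's at 26.3 kcal/mol in a conductor-like polarizable continuum model of acetonitrile; between the two lies a gap of 2.6 kcal/mol, the cyanomethyl member being the lower.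

Between the gas phase and the conductor-like model of acetonitrile the two barriers move by -1.8 kcal/mol (the 3-pyridyl member) and -1.5 kcal/mol (the cyanomethyl member); the gap between the two, counted as the cyanomethyl member's barrier less the 3-pyridyl member's, changes from -2.9 kcal/mol to -2.6 kcal/mol, by 0.3 kcal/mol.

Among 1,479 counted pairs that 1,517 reactions of the class form, a single barrier moves by a median of 1.3 kcal/mol, the gap of a pair by a median of 0.4 kcal/mol, signs left aside; eight of ten gaps keep within 1.0 kcal/mol; counted over the 855 pairs whose gap is called in the gas phase: the same order in the conductor-like model of acetonitrile in 730, the other order in 1, too close to call in 124; the count holds this pair too.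

As for a further pair of this class, the gap in the conductor-like model of acetonitrile is estimated as the gap in the gas phase, plus or minus 1.0 kcal/mol in eight cases of ten; a barrier by itself moves by 1.3 kcal/mol in the median, at least twice as far as a gap (0.4 kcal/mol); none of these numbers says how accurate the continuum model is.

For this pair the gap's move is 0.3 kcal/mol: within the 1.0 kcal/mol of eight in ten; and the order stands: the lower barrier is the cyanomethyl member's in the gas phase and in the conductor-like model of acetonitrile.

How often such an estimate holds was counted on some computed cases of the class; for further cases it may hold less often.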